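What barrier and what transition state belong to the step `[BH3-:7][NH3+:4].C[C:3](c1cc(F)cc(F)c1)=[O:6]>>[BH2:7][NH2:4].C[C@@H:3](c1cc(F)cc(F)c1)[OH:6]`?

Seeing the structures, the forecaster thought that H7 on boron would move to C3 as a hydride and that H4 on nitrogen would move to O6 as a proton. The forecaster reasoned that the two fluorine atoms on the aryl ring would draw electron density away and make C3 more electrophilic. It expected the methyl group to counteract this slightly. The forecaster judged that the fluorines should shave a little off the barrier from the complex. The forecaster argued that the step should release energy. It reasoned that the hydride would meet a fairly electrophilic carbon. From these two points the transition state was expected to be central. The forecaster pictured B7-H7 as only partly stretched and H7-C3 as still long at that point.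

Now the calculation.

The step drawn here, read from left to right, is a transfer of two hydrogens from an amine borane to a carbonyl group.

Partner A is `[BH3-:7][NH3+:4]`, which bears H7, N4, B7 and H4, and partner B is `C[C:3](=[O:6])c1cc(F)cc(F)c1`, which bears C3 and O6.

In the drawing, B7 and N4 are bonded to each other and each carries three hydrogens, H7 being one of those on B7 and H4 one of those on N4. C3 carries a methyl group and the aryl ring with its two fluorine atoms, and it is doubly bonded to O6. Two bonds form, H4-O6 and H7-C3, and two break, H4-N4 and B7-H7. C3-O6 drops to a single bond. On the right of the arrow, B7 and N4 each keep two hydrogens.

Two pairings of frontier orbitals are open to the partners. The first is built from the HOMO of partner A at -7.4 eV at B3LYP-D3(BJ)/def2-SVP and the LUMO of partner B at -2.1 eV at B3LYP-D3(BJ)/def2-SVP. The second is built from the HOMO of partner B at -7.3 eV at B3LYP-D3(BJ)/def2-SVP and the LUMO of partner A at 0.1 eV at B3LYP-D3(BJ)/def2-SVP. The gap from the HOMO of partner A to the LUMO of partner B at B3LYP-D3(BJ)/def2-SVP, 5.3 eV, is smaller than the gap from the HOMO of partner B to the LUMO of partner A at B3LYP-D3(BJ)/def2-SVP, 7.4 eV.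

Energies come next. Energies are given in free energy (harmonic, 1 M) at ωB97M-V/def2-TZVP//B3LYP-D3(BJ)/def2-SVP in the gas phase, unless something else is named, and a barrier is counted from the complex of the two partners.

What does it cost to deform the two partners? The electronic distortion energy of partner B at B3LYP-D3(BJ)/def2-SVP in the gas phase, 15.7 kcal/mol, is smaller than that of partner A, 22.8 kcal/mol. Set against this stands an electronic interaction energy of -36.4 kcal/mol between the two distorted partners at the transition state at B3LYP-D3(BJ)/def2-SVP in the gas phase. The 22.8 kcal/mol of electronic energy to distort partner A, the 15.7 kcal/mol of electronic energy to distort partner B and the electronic interaction energy of -36.4 kcal/mol between them add up to the barrier of 2.1 kcal/mol in electronic energy above the separated molecules at B3LYP-D3(BJ)/def2-SVP in the gas phase. The height asked for in the question is a 16.8 kcal/mol barrier in free energy (harmonic, 1 M) above the complex of the two partners at ωB97M-V/def2-TZVP//B3LYP-D3(BJ)/def2-SVP in the gas phase. The blind forecast of 21.0 kcal/mol for the barrier in free energy (harmonic, 1 M) above the complex of the two partners at ωB97M-V/def2-TZVP//B3LYP-D3(BJ)/def2-SVP in the gas phase was 4.2 kcal/mol too high. For the overall change the calculation gives a -13.2 kcal/mol reaction energy in free energy (harmonic, 1 M) between the minima at the two ends of the path at ωB97M-V/def2-TZVP//B3LYP-D3(BJ)/def2-SVP in the gas phase.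

What does the motion across the barrier look like? The path has a single stage, with a single imaginary frequency of 887i cm-1. Four bonds take part in that motion. Of the stretching of the four forming and breaking bonds in the imaginary mode, H7-C3 makes up 35%, and of the stretching of the four forming and breaking bonds in the imaginary mode, H4-O6 makes up 28%. Of the stretching of the four forming and breaking bonds in the imaginary mode, H4-N4 makes up 21%, and of the stretching of the four forming and breaking bonds in the imaginary mode, B7-H7 makes up 15%.

Now the lengths, beginning with the bond that H7 leaves. This bond starts as B7-H7 measuring 1.23 Å at the reactant end of the path. Stretching brings it to B7-H7 measuring 1.36 Å at the transition state. The forecast of 1.35 Å for B7-H7 was 0.01 Å too short, which counts as a hit.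

H7 comes to rest on C3 with H7-C3 measuring 1.11 Å at the product end of the path. On the way there the path passes through H7-C3 measuring 1.40 Å at the transition state, and the forecast of 1.45 Å for H7-C3 was 0.05 Å too long, which counts as a hit.

For H4, the bond to N4 starts as H4-N4 measuring 1.03 Å at the reactant end of the path, and the bond to O6 ends as H4-O6 measuring 0.97 Å at the product end of the path. In between stand H4-N4 measuring 1.17 Å at the transition state and H4-O6 measuring 1.33 Å. Along the path H4-O6 and H4-N4 change together.

Charges and bond orders remain. The charges are IAO charges and the bond orders are of Wiberg's kind, in the IAO basis, at B3LYP-D3(BJ)/def2-SVP.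

The charges can be read atom by atom. The carbonyl carbon opens with 0.40 e on C3 at the reactant end of the path and moves to 0.31 e on C3 at the transition state. Its oxygen partner opens with -0.43 e on O6 at the reactant end of the path and moves to -0.55 e on O6 at the transition state. On the other molecule, the boron atom goes from -0.35 e on B7 at the reactant end of the path to -0.17 e on B7 at the transition state. The hydrogen travelling to carbon goes from -0.05 e on H7 at the reactant end of the path to 0.04 e on H7 at the transition state.

How far have the bonds come? The bond order of H7-C3 at the transition state, 0.41, is larger than that of H4-O6, 0.32. The two bonds that break stand at a bond order of 0.57 for H4-N4 at the transition state and a bond order of 0.52 for B7-H7. The remaining pair shows a bond order of 1.33 for C3-O6 and a bond order of 0.93 for B7-N4. H7-C3 stands at 44% of its change in bond order, and B7-H7 stands at 47% of its change in bond order. H4-O6 stands at 34% of its change in bond order, and H4-N4 stands at 34% of its change in bond order. At the transition state, H4-O6 and H4-N4 are about equally far along. The four bonds as a set have a synchronicity of 0.90 at the transition state. On average the four forming and breaking bonds stand at 40% of their change in bond order at the transition state. The blind forecast that the transition state would be central does not hold: the saddle point is early.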